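What do the structures as drawn say? In `c1ccc(C[C@@H:7]([O:8][CH:9]=[CH2:3])[CH:4]=[CH2:1])cc1` the carbon C7 carries three things: a benzyl group, the ether oxygen O8 and the vinyl group made of C4 and C1. On the other side of O8 sits a second vinyl group, C9 and C3. The phenyl ring is joined to C7 through a methylene group and is itself part of no bond that changes. The product is `c1ccc(C/[CH:7]=[CH:4]/[CH2:1][CH2:3][CH:9]=[O:8])cc1`, an aldehyde with an alkene in its chain.

Which bonds have to change to get there? C3-C1 forms and O8-C7 breaks. C9-O8 rises to a double bond, and so does C7-C4. C3-C9 drops to a single bond, and so does C4-C1. At the saddle point the reacting atoms form a ring of six atoms, and its shape is a boat.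

What has to be fixed ahead of any energy? The convention: barriers are counted from the reactant at its lowest located minimum; unless something else is named they are given in electronic energy, in the gas phase, at B3LYP-D3(BJ)/def2-SVP. The saddle point and the minima on both sides were optimised at B3LYP-D3(BJ)/def2-SVP, and every other level is a single point on those structures.

How far does the barrier of this step depend on the level that is named with it? Take the levels by name, one after another. With the same functional name and another basis set, going from B3LYP-D3(BJ)/def2-SVP to B3LYP/6-31G(d)//B3LYP-D3(BJ)/def2-SVP, in electronic energy in the gas phase, moves the barrier, counted from the reactant at its lowest located minimum, by 0.6 kcal/mol, which counts as about the same (this shift includes the effect of dropping the dispersion correction). What happens with the next functional name, on the basis set of the geometry? Here going from B3LYP-D3(BJ)/def2-SVP to PBE0-D3(BJ)/def2-SVP//B3LYP-D3(BJ)/def2-SVP, in electronic energy in the gas phase, raises the barrier, counted from the reactant at its lowest located minimum, by 3.3 kcal/mol. And the third name? In that case going from B3LYP-D3(BJ)/def2-SVP to M06-2X/6-311+G(d,p)//B3LYP-D3(BJ)/def2-SVP, in electronic energy in the gas phase, raises the barrier, counted from the reactant at its lowest located minimum, by 7.6 kcal/mol. The remaining name comes with two basis sets. For one of them, going from B3LYP-D3(BJ)/def2-SVP to ωB97X-D/6-311+G(d,p)//B3LYP-D3(BJ)/def2-SVP, in electronic energy in the gas phase, raises the barrier, counted from the reactant at its lowest located minimum, by 5.8 kcal/mol. For the other, going from B3LYP-D3(BJ)/def2-SVP to ωB97X-D/def2-TZVP//B3LYP-D3(BJ)/def2-SVP, in electronic energy in the gas phase, raises the barrier, counted from the reactant at its lowest located minimum, by 6.5 kcal/mol.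

How high, then, is each barrier itself? The starting value is a 29.7 kcal/mol barrier in electronic energy above the reactant at its lowest located minimum at B3LYP-D3(BJ)/def2-SVP in the gas phase. The single point beside it yields a 29.1 kcal/mol barrier in electronic energy above the reactant at its lowest located minimum at B3LYP/6-31G(d)//B3LYP-D3(BJ)/def2-SVP in the gas phase. Next in the sequence stands a 33.0 kcal/mol barrier in electronic energy above the reactant at its lowest located minimum at PBE0-D3(BJ)/def2-SVP//B3LYP-D3(BJ)/def2-SVP in the gas phase. After that the computation returns a 37.3 kcal/mol barrier in electronic energy above the reactant at its lowest located minimum at M06-2X/6-311+G(d,p)//B3LYP-D3(BJ)/def2-SVP in the gas phase. One of the two remaining single points comes out as a 35.5 kcal/mol barrier in electronic energy above the reactant at its lowest located minimum at ωB97X-D/6-311+G(d,p)//B3LYP-D3(BJ)/def2-SVP in the gas phase. Its companion is a 36.2 kcal/mol barrier in electronic energy above the reactant at its lowest located minimum at ωB97X-D/def2-TZVP//B3LYP-D3(BJ)/def2-SVP in the gas phase.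

What does the step release or cost between its two ends? The geometry's own level has a reaction energy of -16.2 kcal/mol in electronic energy between the separate, relaxed molecules of the two sides at B3LYP-D3(BJ)/def2-SVP in the gas phase. Beside it stands a reaction energy of -17.9 kcal/mol in electronic energy between the separate, relaxed molecules of the two sides at B3LYP/6-31G(d)//B3LYP-D3(BJ)/def2-SVP in the gas phase. Then comes a reaction energy of -17.5 kcal/mol in electronic energy between the separate, relaxed molecules of the two sides at PBE0-D3(BJ)/def2-SVP//B3LYP-D3(BJ)/def2-SVP in the gas phase. The following single point has a reaction energy of -14.1 kcal/mol in electronic energy between the separate, relaxed molecules of the two sides at M06-2X/6-311+G(d,p)//B3LYP-D3(BJ)/def2-SVP in the gas phase. The last pair opens with a reaction energy of -17.3 kcal/mol in electronic energy between the separate, relaxed molecules of the two sides at ωB97X-D/6-311+G(d,p)//B3LYP-D3(BJ)/def2-SVP in the gas phase. It closes with a reaction energy of -16.7 kcal/mol in electronic energy between the separate, relaxed molecules of the two sides at ωB97X-D/def2-TZVP//B3LYP-D3(BJ)/def2-SVP in the gas phase.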